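`CC(NO)[CH:4](N)[CH2:6][NH2:7]`

An amino group sits on C4 and a second amino group, with nitrogen N7, sits on the neighbouring carbon C6 in the reaction drawn as `CC(NO)[CH:4](N)[CH2:6][NH2:7]>>[NH2+:7]=[CH-:6].CC(NO)[CH2:4]N`. A carbon-hydrogen bond forms, a carbon-carbon bond breaks, a carbon-hydrogen bond breaks and a carbon-nitrogen single bond becomes a double bond: this step and the other members of its class, steps that start from one molecule, taken from two public data sets and computed anew, share this pattern of bonds. The class takes in which changing bonds share an atom and leaves out all else in a structure; in size the members go up to 10 non-hydrogen atoms. The reactant `CC(NO)[CH:4](N)[CH2:6][NH2:7]` is a saturated open chain of four carbons with three nitrogen groups along it. C6 is the terminal methylene carbon, and H6 is one of its two hydrogens. C4 is a methine carbon, and its other carbon neighbour carries a methyl group and a hydroxyamino group. H6 starts on C6 and ends on C4, the carbon directly bonded to C6. The C6-H6 bond breaks and the C4-H6 bond forms. The C4-C6 bond breaks in the same step, which divides the one molecule into two. The C6-N7 bond rises to a double bond. At the saddle point, three of the four named atoms form a ring, and the other labelled atom lies outside it. The product `[CH-:6]=[NH2+:7]` is a two-atom fragment: C6 bears one hydrogen and a formal negative charge, and N7 bears two hydrogens and a formal positive charge. In the second product, `CC([CH2:4]N)NO`, C4 is a methylene carbon bearing the former H6 and the amino group. The geometries come from B3LYP-D3(BJ)/def2-SVP; the barriers, electronic energies in the gas phase, count from the minimum at the reactant end of the path. Between B3LYP/def2-SVP and B3LYP-D3(BJ)/def2-SVP this step's barrier moves by -0.2 kcal/mol: from 75.1 kcal/mol to 74.9 kcal/mol. Eight of ten of the 94 steps of its class computed alike show a move between -0.5 kcal/mol and +0.4 kcal/mol, with a median of 0.0 kcal/mol: this step lies inside that span. The class's median move is small, 0.0 kcal/mol, so it is the allowance that counts; what carries over to a next step computed alike is the barrier at B3LYP/def2-SVP plus the class's median, with an allowance of 0.5 kcal/mol, as an estimate of the barrier at B3LYP-D3(BJ)/def2-SVP: eight of ten or more of the counted steps lay inside. Two distances for this step: 0.2 kcal/mol between its barriers at B3LYP/def2-SVP and at B3LYP-D3(BJ)/def2-SVP as they stand, 0.2 kcal/mol once the median is added (75.1 kcal/mol): the latter is within the allowance. This step belongs to the 94 steps counted. On the same geometries the more reliable ωB97M-V/def2-TZVP gives this step a barrier of 82.2 kcal/mol.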